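Student: How high is the barrier for `[OH-:7].CC(C)C[S@+:1](C)[CH3:6]>>[OH:7][CH3:6].CC(C)C[S:1]C`, and what does its transition state look like?

Tutor: On seeing these structures, the forecaster reasoned that the departing sulfur fragment would be a neutral sulfide. It reasoned that the positive charge would be neutralised along the way, so that the reaction should run strongly downhill. From that picture the transition state should be reached comparatively soon on the path.

The height of the barrier came next. The forecaster expected a value of the kind met in methyl transfer from a sulfonium salt to a strong anionic nucleophile. It judged that the methyl carbon C6 should be the most open site, and that the branched group on sulfur should be too remote to interfere. The forecaster argued that the barrier should not vanish, since the ion pair should lie in a well of its own.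

The lengths were the third question. The forecaster pictured the carbon-sulfur bond at the transition state as stretched clearly beyond its normal length yet unbroken. It expected the carbon-oxygen bond to be still long at that point, well short of its final form in methanol. The forecaster concluded that a transition state with these two bonds would be early relative to the product.

Now let us turn to the calculation and take things in the same spirit, one at a time. As drawn, from left to right, this step is a bimolecular nucleophilic substitution at an onium salt by an anion. Partner A is `[OH-:7]`, which bears O7, and partner B is `CC(C)C[S+:1](C)[CH3:6]`, which bears S1 and C6. The path runs in one stage. The structures name the two bonds to follow: O7-C6 forms and C6-S1 breaks.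

Start on the sulfur side of the methyl carbon. The calculation opens with a C6-S1 distance of 1.81 Å at the reactant end of the path. The saddle point shows a C6-S1 distance of 2.18 Å at the transition state; the forecast of 2.20 Å for C6-S1 proved 0.02 Å too long, which counts as a hit.

Cross now to the oxygen side. The path ends there with an O7-C6 distance of 1.42 Å at the product end of the path. The optimised saddle point has an O7-C6 distance of 2.15 Å at the transition state; the forecast of 2.10 Å for O7-C6 proved 0.05 Å too short, which counts as a hit.

Lengths alone leave open how far each bond has come, and for that we need one more measure. By bond order is meant the Wiberg bond order in the IAO basis, by charge the IAO charge, at B3LYP-D3(BJ)/ma-def2-SVP (with p functions on hydrogen). The saddle point carries O7-C6 with a bond order of 0.33 at the transition state and C6-S1 with a bond order of 0.59. Put as progress, O7-C6 stands at 34% of its change in bond order, and C6-S1 stands at 40% of its change in bond order. The two forming and breaking bonds have made 37% of their change in bond order on average. As to where the saddle point sits on the path, the blind forecast that the transition state would be early holds: the transition state is early.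

Charge moves as well. The oxygen begins with -1.29 e on O7 at the reactant end of the path and arrives at -1.04 e on O7 at the transition state. The sulfur begins with 0.73 e on S1 at the reactant end of the path and arrives at 0.41 e on S1 at the transition state. Counted by whole molecules, partner A has given up 0.27 e of charge at the transition state, and partner B has taken up 0.27 e of charge at the transition state.

Which pair of frontier orbitals lies closer in energy? The gap from the HOMO of partner B to the LUMO of partner A at B3LYP-D3(BJ)/ma-def2-SVP (with p functions on hydrogen), 11.4 eV, is larger than the gap from the HOMO of partner A to the LUMO of partner B at B3LYP-D3(BJ)/ma-def2-SVP (with p functions on hydrogen), 5.3 eV.

Now we can come to the energies. Unless something else is named, an energy here is an electronic energy at ωB97M-V/def2-TZVP on geometries from B3LYP-D3(BJ)/ma-def2-SVP (with p functions on hydrogen) in a conductor-like polarizable continuum model of acetonitrile and a barrier is counted from the complex of the two partners; the geometries were optimised in that medium too. Reaching the saddle point means paying for a change of shape and collecting what the two distorted partners offer each other. The 0.0 kcal/mol of electronic energy to distort partner A, the 18.1 kcal/mol of electronic energy to distort partner B and the electronic interaction energy of -8.5 kcal/mol between them add up to the barrier of 9.6 kcal/mol in electronic energy above the separated molecules at B3LYP-D3(BJ)/ma-def2-SVP (with p functions on hydrogen) in a conductor-like polarizable continuum model of acetonitrile. For the whole step, the calculation arrives at a -41.3 kcal/mol reaction energy at ωB97M-V/def2-TZVP//B3LYP-D3(BJ)/ma-def2-SVP (with p functions on hydrogen) in a conductor-like polarizable continuum model of acetonitrile, in electronic energy, between the minima at the two ends of the path.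

That brings us back to your question of how high. The climb comes out as a barrier of 11.7 kcal/mol at ωB97M-V/def2-TZVP//B3LYP-D3(BJ)/ma-def2-SVP (with p functions on hydrogen) in a conductor-like polarizable continuum model of acetonitrile, in electronic energy, above the complex of the two partners. The blind forecast of 12.0 kcal/mol for the barrier in electronic energy above the complex of the two partners at ωB97M-V/def2-TZVP//B3LYP-D3(BJ)/ma-def2-SVP (with p functions on hydrogen) in a conductor-like polarizable continuum model of acetonitrile proved 0.3 kcal/mol too high, which counts as a hit.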